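`CC(C)[C:5]#[CH:7].Cl[B:3](Cl)[Cl:2]>>CC(C)/[C:5](=[CH:7]/[Cl:2])[B:3](Cl)Cl`

`FC(F)(F)[C:5]#[CH:7].Cl[B:3](Cl)[Cl:2]>>FC(F)(F)/[C:5](=[CH:7]/[Cl:2])[B:3](Cl)Cl`

Each of the two reactions drawn here, read from left to right, is a haloboration of an alkyne, boron and the halogen adding to one side over four centres.

Single change between the two structures: the group on C5, an isopropyl group in the isopropyl member and a trifluoromethyl group in the trifluoromethyl member. Everything else in the two drawings is shared. Each member starts from a terminal alkyne, with C5 triple-bonded to C7, a hydrogen on C7 and the varied group on C5. The partner in both is boron trichloride: B3 carries three chlorines, one of them labelled Cl2. The isopropyl group is a carbon bearing two methyl groups and a hydrogen; the trifluoromethyl group is a carbon bearing three fluorines. Either way, that carbon is bonded directly to C5. The varied group therefore sits on an atom that gains a bond, and next to C7 at one remove. Bond changes, the same in both members: C5-B3 forms, C7-Cl2 forms, B3-Cl2 breaks. C5-C7, drawn triple in the alkyne, is drawn double in the product. Each product is an alkene with a dichloroboryl group, B3 with its two remaining chlorines, on C5 beside the varied group. C7 carries Cl2 and its hydrogen, and B3 and Cl2 are drawn on the same side of the double bond.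

Either member's barrier starts from the separated molecules; the kind of energy and the medium stay the same throughout: electronic energy, in the gas phase; one set of geometries, from B3LYP-D3(BJ)/def2-SVP, serves both levels; no lower barrier is named where the two lie within 1.0 kcal/mol.

The isopropyl member's barrier stands at 12.8 kcal/mol and the trifluoromethyl member's at 18.0 kcal/mol at B3LYP-D3(BJ)/def2-SVP; the gap is 5.2 kcal/mol, and the lower barrier is the isopropyl member's.

At B3LYP-D3(BJ)/def2-TZVP the calculation gives 17.2 kcal/mol for the isopropyl member and 23.0 kcal/mol for the trifluoromethyl member; the isopropyl member's is the lower by 5.8 kcal/mol.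

The change from B3LYP-D3(BJ)/def2-SVP to B3LYP-D3(BJ)/def2-TZVP moves the isopropyl member's barrier by +4.4 kcal/mol and the trifluoromethyl member's by +5.0 kcal/mol; the gap, the trifluoromethyl member's barrier less the isopropyl member's, goes from +5.2 kcal/mol to +5.8 kcal/mol: a move of 0.6 kcal/mol.

Over 35 counted pairs, made of 39 reactions of this class, a single barrier moves by a median of 4.2 kcal/mol, the gap of a pair by a median of 0.6 kcal/mol, signs left aside; eight of ten gaps stay within 1.2 kcal/mol; counted over the 30 pairs whose gap is called at B3LYP-D3(BJ)/def2-SVP: the same order at B3LYP-D3(BJ)/def2-TZVP in 26, the other order in none, too close to call in 4; this pair is among those counted.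

As for a further pair of this class, the gap at B3LYP-D3(BJ)/def2-SVP stands for the gap at B3LYP-D3(BJ)/def2-TZVP, give or take 1.2 kcal/mol in eight cases of ten; a barrier by itself moves by 4.2 kcal/mol in the median, at least twice as far as a gap (0.6 kcal/mol); these numbers leave aside how near either level comes to the truth.

For this pair the gap's move is 0.6 kcal/mol: within the 1.2 kcal/mol that covers eight cases of ten; the pair's order holds: the isopropyl member has the lower barrier at B3LYP-D3(BJ)/def2-SVP and at B3LYP-D3(BJ)/def2-TZVP.

How often such an estimate holds was counted on some computed cases of the class; for further cases it may hold less often.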